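`[H]/N=[C:8](\[O:4]O)[NH:1][C:2](C)=O`

The bonds to be made and broken here, C2-O4, N1-C2 and C8-O4, stand in this reaction: `[H]/N=[C:8](\[O:4]O)[NH:1][C:2](C)=O>>C[C:2](=O)[O:4]O.N=[C:8]=[NH:1]`. What changes in this step is this: a carbon-oxygen bond forms, a carbon-nitrogen bond breaks, a carbon-oxygen bond breaks and a carbon-nitrogen single bond becomes a double bond; the class of this step holds steps that start from one molecule, taken from two public data sets and computed anew, that share one pattern of such changes with it. For the class it counts which bonds change and which of them share an atom, nothing else in the molecule; no member has more than 10 non-hydrogen atoms. The reactant is a single open-chain molecule built around C8. That carbon has three neighbours: a nitrogen bearing one hydrogen and joined to it by a double bond, O4 of a hydroperoxy group, and N1. N1 bears one hydrogen and links C8 to C2, the carbonyl carbon of an acetyl group. O4 has to change partners: C2-O4 forms and C8-O4 breaks. In the same step N1-C2 breaks, which parts the acetyl carbon from N1, and N1-C8 rises to a double bond. At the saddle point N1, C2, O4 and C8 form a ring of four atoms. The one molecule gives two. The first is peracetic acid, where the new C2-O4 bond puts the hydroperoxy group on the acetyl carbon. The second is carbodiimide, where C8 bears no oxygen and holds double bonds to two nitrogens, each with one hydrogen. In this class one molecule passes through the saddle point; its barriers here are measured from the minimum at the reactant end of the path, at B3LYP-D3(BJ)/def2-SVP, gas phase, on that level's own geometries and harmonic frequencies. No vibration is ever at rest; what all of them keep at absolute zero is the zero-point energy, and its change enters the barrier. In electronic energy the barrier is 49.4 kcal/mol, with zero-point energy 46.5 kcal/mol: this step's correction comes to -2.9 kcal/mol. Among 134 steps of this class the correction runs from -4.0 kcal/mol to -2.3 kcal/mol in four cases of five, with -3.2 kcal/mol as its median; the step told here lies inside that range. An estimate for a further step of the class: its electronic barrier with 3.2 kcal/mol taken off, give or take 0.9 kcal/mol; at least four counted steps in five bear that out. Checked on this step itself: 46.2 kcal/mol from the rule, 46.5 kcal/mol from the calculation, a distance of 0.3 kcal/mol, inside the margin.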